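The groups around the reacting atoms can be read straight off the drawing: `FC(F)(F)O[C@H:9]1[CH:6]=[CH:2][O:4]1>>FC(F)(F)O/[CH:9]=[CH:6]/[CH:2]=[O:4]`. As drawn, from left to right, this step is a four-electron ring opening of a 2H-oxete. The reactant is a four-membered ring of O4, C2, C6 and C9. C9 is its saturated carbon, a stereocentre as drawn, and bears a hydrogen, a trifluoromethoxy group and the ring oxygen O4. C2 and C6 each carry one hydrogen and share the double bond of the ring. O4-C9 breaks and the ring opens. C2-C6 drops to a single bond, and O4-C2 and C6-C9 each rise to a double bond. The product is an open-chain unsaturated aldehyde, with O4 as its carbonyl oxygen on C2 and the trifluoromethoxy group on C9 at the other end of the chain. It is drawn with C2 and that group trans across C6-C9.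

The zero of every barrier is the reactant at its lowest located minimum; the barriers told here are electronic energies, all at B3LYP-D3(BJ)/def2-SVP; a solvent model enters by single points alone, on the geometries optimised in the gas phase. This step's barrier is 16.5 kcal/mol in the gas phase and 16.4 kcal/mol in a conductor-like polarizable continuum model of toluene: the change of medium shifts the barrier by -0.1 kcal/mol. Across the 318 steps counted in this class, a median shift of -0.9 kcal/mol is found, and a span of -1.3 kcal/mol to -0.4 kcal/mol for eight of ten; this step, itself counted, lies above that span. Turning to a further step of this class, the barrier in the conductor-like model of toluene is estimated as the one in the gas phase less 0.9 kcal/mol; the margin that goes with the estimate is 0.5 kcal/mol, the farthest that the span runs from its median; no error of a continuum model is in that margin, only the spread of the shift; at 0.5 kcal/mol the margin is over half of the median's 0.9 kcal/mol: the rule says which way the barrier shifts rather than how far. Taking this step as the case, 16.5 kcal/mol less 0.9 kcal/mol is 15.6 kcal/mol, and the calculation in the conductor-like model of toluene has 16.4 kcal/mol; the two lie 0.8 kcal/mol apart, outside the margin; without the 0.9 kcal/mol of the rule the gap is 0.1 kcal/mol, the smaller of the two: here the 0.9 kcal/mol takes the estimate further off.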